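In `C=C[CH2:8][CH2:4][O:3][C:7](SC)=[S:2]>>C=C[CH:8]=[CH2:4].CS[C:7](=[O:3])[SH:2]`, C4 is a methylene carbon bonded to O3, and C8 next to it is a methylene carbon that holds H8 and a vinyl group. O3 is bonded to C7, which carries S2 through a double bond and also holds a methylthio group.

As drawn, from left to right, this step is a Chugaev elimination.

What stands on each side? On the left stands `C=C[CH2:8][CH2:4][O:3][C:7](=[S:2])SC`, a dithiocarbonate ester in which O3 bears the chain that runs through C4 and C8 to the vinyl group. On the right stand the diene `C=CC=C` and `CS[C:7](=[O:3])[SH:2]`, in which the carbonyl carbon C7 bears a methylthio group and a thiol group.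

Which bonds change? H8-S2 is new on the product side, while H8-C8 and C4-O3 are gone: H8 passes from C8 to S2. C8-C4 rises to a double bond, O3-C7 rises to a double bond, and C7-S2 drops to a single bond.

By reaction energy is meant the difference between the separate, relaxed molecules of the two sides; one set of geometries, optimised at B3LYP-D3(BJ)/def2-SVP, serves both levels; the energies are electronic, in the gas phase.

This step's reaction energy reads 9.6 kcal/mol at B3LYP-D3(BJ)/def2-SVP and 4.8 kcal/mol at B3LYP-D3(BJ)/def2-TZVP: a shift of -4.8 kcal/mol.

Within the class, over 148 counted steps, the median shift is -5.9 kcal/mol, with eight of ten between -7.3 kcal/mol and -5.0 kcal/mol; this step is among those counted and lies over that span.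

For a further step of this class, the reaction energy at B3LYP-D3(BJ)/def2-TZVP is estimated as the one at B3LYP-D3(BJ)/def2-SVP less 5.9 kcal/mol, usually to within 1.4 kcal/mol, that span's farthest reach from its median; the margin tells how well the one level can stand in for the other in this class, not how accurate either is.

Worked on this step, 9.6 kcal/mol less 5.9 kcal/mol makes 3.7 kcal/mol, where B3LYP-D3(BJ)/def2-TZVP gives 4.8 kcal/mol; the difference, 1.1 kcal/mol, is inside the margin; a step beyond the span's end nearer the median can still lie inside the margin, which is the span's longer side.

How often such an estimate holds was counted on some computed cases of the class; for further cases it may hold less often.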